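What sits where, before anything moves? The anion is drawn as `O=[C:5]([CH3:1])[N-:8][O:7][C:6](=O)c1ncco1`. The methyl carbon C1 is bonded to the carbonyl carbon C5. C5 is bonded to N8, which carries the formal negative charge, and N8 is bonded to O7. O7 is bonded to a second carbonyl carbon, C6, and C6 bears an oxazole ring at the ring carbon between nitrogen and oxygen. The step as drawn is `O=[C:5]([CH3:1])[N-:8][O:7][C:6](=O)c1ncco1>>O=[C:5]=[N:8][CH3:1].O=[C:6](c1ncco1)[O-:7]`.

The step drawn here, read from left to right, is a Lossen rearrangement of an O-acyl hydroxamate anion to an isocyanate and a carboxylate ion.

What has to change? C1-N8 forms, C1-C5 breaks and N8-O7 breaks. C5-N8 rises to a double bond. The methyl carbon has to pass from C5 to N8, and O7 leaves with C6 as the carboxylate. A drawing cannot say how hard this is, or how far each bond has come at the saddle point.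

From the structures one would expect the negative charge on N8 to push out the carboxylate. The forecaster reasoned that the electron-poor oxazole ring would stabilise the departing charge, so the leaving group should be good. The forecaster judged that a plain methyl group would give the migrating carbon no stabilisation, so the shift itself should not be especially easy. The migrating carbon should sit between C5 and N8 at the saddle point. C1-N8 was expected to be the longer of its two bonds, since nitrogen should gain its isocyanate character only late. The forecaster concluded that C1-C5 would be further along than C1-N8 in bond order.

These are claims to test, so the geometry comes first. The optimised saddle point has lengths of 2.03 Å for C1-N8 and 1.69 Å for C1-C5 and 2.17 Å for N8-O7 at the transition state. The same bonds give the scale: C1-C5 at 1.52 Å and N8-O7 at 1.46 Å at the reactant end of the path, and C1-N8 at 1.43 Å at the product end of the path. On the forming bond: the blind forecast of 2.05 Å for C1-N8 at the transition state is 0.02 Å longer than the calculated value and counts as a hit. The forecast of 1.90 Å for C1-C5 is 0.21 Å longer than the calculated value.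

A length says where atoms stand, and a sceptic still wants to know how far each bond has come. The charges are IAO charges and the bond orders are of Wiberg's kind, in the IAO basis, at B3LYP-D3(BJ)/ma-def2-SVP (with p functions on hydrogen). C1-N8 has made 32% of its change in bond order at the transition state, and C1-C5 has made 38% of its change in bond order. N8-O7 has made 74% of its change in bond order. The blind forecast that C1-C5 would be further along than C1-N8 at the transition state has the numbers leaning in its favour: they put C1-C5 ahead, though not by enough on every measure for a firm call.

Can the two breaking bonds be told apart directly? The bond order of C1-C5 at the transition state, 0.61, is larger than that of N8-O7, 0.23. For C5-N8 the saddle point shows a C5-N8 bond order of 1.71 at the transition state.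

And the sequence along the path? Along the path N8-O7 changes before C1-N8, and along the path N8-O7 changes before C1-C5. Does the path pause anywhere on the way? Along the path the bonds change in one stage, with a synchronicity of 0.73 at the transition state. Where between the two ends does the saddle point lie? The transition state is central, and the three forming and breaking bonds have made 48% of their change in bond order on average at the transition state.

That leaves the question of height. What follows is electronic energy at ωB97M-V/def2-TZVP on geometries from B3LYP-D3(BJ)/ma-def2-SVP (with p functions on hydrogen) in a conductor-like polarizable continuum model of water wherever nothing else is named, with each barrier counted from the minimum at the reactant end of the path; the geometries were optimised in that medium too. The climb comes out as a barrier of 25.5 kcal/mol in electronic energy above the minimum at the reactant end of the path at ωB97M-V/def2-TZVP//B3LYP-D3(BJ)/ma-def2-SVP (with p functions on hydrogen) in a conductor-like polarizable continuum model of water. The blind forecast of 23.0 kcal/mol for the barrier in electronic energy above the minimum at the reactant end of the path at ωB97M-V/def2-TZVP//B3LYP-D3(BJ)/ma-def2-SVP (with p functions on hydrogen) in a conductor-like polarizable continuum model of water lies 2.5 kcal/mol under the calculated value.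

Where does the step end? The path closes with a reaction energy in electronic energy between the minima at the two ends of the path at ωB97M-V/def2-TZVP//B3LYP-D3(BJ)/ma-def2-SVP (with p functions on hydrogen) in a conductor-like polarizable continuum model of water that comes to -35.1 kcal/mol.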